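`Brc1ccc(/[CH:6]=[CH:2]/[CH2:9][B:8]2OCCO2)cc1>>Brc1ccc([C@H:6]([CH:2]=[CH2:9])[B:8]2OCCO2)cc1`

`CC(C)(C)/[CH:6]=[CH:2]/[CH2:9][B:8]1OCCO1>>CC(C)(C)[C@H:6]([CH:2]=[CH2:9])[B:8]1OCCO1`

One class holds both reactions shown: taken from left to right as drawn, either one is a 1,3-borotropic shift of an allylboron compound.

The 4-bromophenyl member and the tert-butyl member are built on the same three-carbon chain, C6, C2 and C9, and both carry the boron atom B8. The boron unit is the same in all four structures: a five-membered ring closed by two oxygen atoms and a two-carbon bridge.

On the left-hand side of each reaction stands an allylboron compound, with B8 bonded to the methylene carbon C9 and the double bond between C6 and C2. On the right-hand side stands an isomer of it, with B8 bonded to C6 and the double bond between C2 and C9, where C9 is now a terminal methylene. The right-hand side has the new B8-C6 bond, and the B8-C9 bond is lost. As drawn, C9-C2 rises to a double bond and C2-C6 drops to a single bond. On the right-hand side C6 bears four different substituents, and the drawing gives it one configuration.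

The one group that is changed from member to member stands on C6: a 4-bromophenyl ring in one, a tert-butyl group in the other. On each side it sits directly on an atom whose bonds change. On the left-hand side that atom is the alkene carbon at the chain end opposite B8; on the right-hand side the group shares C6 with B8. In the 4-bromophenyl member the bromine atom stands further off, on the ring carbon opposite the one bonded to C6. In the tert-butyl member C6 is bonded to a carbon bearing three methyl groups.

One definition serves both members: right-hand side less left-hand side, taken between the reactant and the product, each at its lowest located minimum; reaction energies are ranked with their signs, the more negative being the lower, and not ranked at 1.0 kcal/mol or less apart; neither kind of energy has structures of its own: structures and harmonic frequencies are those of B3LYP-D3(BJ)/def2-SVP; the reaction energies compared come from the single level B3LYP-D3(BJ)/def2-SVP, for the gas phase; a molecule's zero-point-corrected energy takes in, beside the electronic energy, the energy that its harmonic vibrations keep at absolute zero.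

Taken in electronic energy, the reaction energy is 6.1 kcal/mol in the 4-bromophenyl member's case and 2.4 kcal/mol in the tert-butyl member's; the difference comes to 3.7 kcal/mol, and the lower value belongs to the tert-butyl member.

In the zero-point-corrected energy the 4-bromophenyl member shows a reaction energy of 6.0 kcal/mol, the tert-butyl member one of 2.4 kcal/mol; the tert-butyl member's reaction energy is the lower of the two, by 3.6 kcal/mol.

Run the tert-butyl member's reaction forwards and the 4-bromophenyl member's backwards, on paper: the energy of that exchange is the tert-butyl member's reaction energy less the 4-bromophenyl member's.

On going from electronic energy to the zero-point-corrected energy the reaction energy of the 4-bromophenyl member shifts by -0.1 kcal/mol, the one of the tert-butyl member by 0.0 kcal/mol; that takes the difference from -3.7 kcal/mol to -3.6 kcal/mol: a change of 0.1 kcal/mol.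

Within the class (88 counted pairs from 89 reactions), the median shift of a reaction energy is 0.2 kcal/mol in size, the median change of a difference 0.4 kcal/mol; eight in ten differences change by 0.6 kcal/mol or less; 69 pairs can be ranked in electronic energy, and in the zero-point-corrected energy the ranking is unchanged in 69, reversed in none and lost, as too close, in none; this pair was itself counted.

In the case of one more pair from this class, the difference in the zero-point-corrected energy can be put equal to the one in electronic energy, a rule that is off by 0.6 kcal/mol or less eight times out of ten; in 69 of the 69 ranked pairs the lower member stays the same; for a single reaction energy the median shift, 0.2 kcal/mol, is not above the 0.4 kcal/mol by which a difference changes; the counts compare one setting with the other and give no verdict on the harmonic treatment.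

This pair's own difference changes by 0.1 kcal/mol between the two settings, within the rule's 0.6 kcal/mol; the ranking is the same both times: the tert-butyl member lies lower in electronic energy and in the zero-point-corrected energy.

How often such an estimate holds was counted on some computed cases of the class; for further cases it may hold less often.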